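Student: How close can somebody get to the transition state of this cycloaddition with nothing but the drawn structures?

Let us begin with what the forecaster could see. It had the two reactants and the product as drawn, the list of bonds that change, the method, the medium and the questions asked. It had no number from the calculation: no energy, no length, no bond order. To name the players, partner A is `[CH2:1]=[CH:3]/[CH:6]=[CH:5]/F`, which bears C1, C3, C5 and C6, and partner B is `[CH2:9]=[CH:2]C=O`, which bears C2 and C9. In the drawing, fluorine stands on C5, at one end of the four-carbon chain of partner A, and C1 is the methylene carbon at the other end. In partner B the aldehyde group stands on C2, and C9 is the methylene end. The new bonds are C1-C2 and C5-C9, and with them a six-membered carbon ring closes, in which the middle bond C3-C6 rises to a double bond while C1-C3, C5-C6 and C2-C9 drop to single bonds. The path in question is the exo one, with partner B in its s-cis form.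

Now the reasoning. The forecaster reasoned that fluorine on C5 would push electron density through the chain toward C1. It mistakenly thought that C2 would be the carbon of partner B most ready to accept that density, when in fact the aldehyde group makes the far carbon, C9, the electrophilic end of the alkene. From this the forecaster concluded that C1-C2 should be the closer contact at the saddle point, and that C5-C9 should be the longer one. It expected the difference between the two lengths to be moderate, since it thought of fluorine as only a weak donor. On the barrier, the forecaster argued that partner B should react readily and that fluorine should help partner A mildly. It also thought that the inductive pull of fluorine and the substituent at the chain end would add some cost, so it expected a barrier somewhat under that of an unactivated pair. Finally, the forecaster expected a large release of energy and, from that, a saddle point that would come early, with forming bonds still long.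

Then to the calculation, beginning with geometry. The reacting atoms form a ring of six at the saddle point, and the optimised structure has a C1-C2 distance of 2.51 Å at the transition state. On this contact, the forecast of 2.12 Å for C1-C2 was 0.39 Å too short. The other new bond, at the fluorine-bearing carbon, shows a C5-C9 distance of 2.06 Å. The forecast of 2.42 Å for C5-C9 was 0.36 Å too long. For scale, the finished ring has a C1-C2 distance of 1.54 Å at the product end of the path and a C5-C9 distance of 1.52 Å.

How far have the bonds come by another yardstick? A word on the yardstick itself: the bond orders are of Wiberg's kind, in the IAO basis and the charges are IAO charges, at B3LYP-D3(BJ)/def2-SVP. By that count C1-C2 stands at 25% of its change in bond order at the transition state, and C5-C9 stands at 43% of its change in bond order. Between the two, on average the two forming bonds stand at 34% of their change in bond order. Concerning the place of the saddle point along the way, the blind forecast that the transition state would be early holds: the saddle point is early.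

Electrons also move between the molecules: partner A has given up 0.11 e of charge at the transition state, and partner B has taken up 0.11 e of charge at the transition state.

What remains is the energy, and it needs a convention: what follows is electronic energy at ωB97M-V/def2-TZVP on geometries from B3LYP-D3(BJ)/def2-SVP in the gas phase wherever nothing else is named, with each barrier counted from the separated molecules. The ring closure as a whole comes with a reaction energy of -47.5 kcal/mol in electronic energy between the separate, relaxed molecules of the two sides at ωB97M-V/def2-TZVP//B3LYP-D3(BJ)/def2-SVP in the gas phase. At the geometry method itself, the 18.2 kcal/mol of electronic energy to distort partner A, the 10.1 kcal/mol of electronic energy to distort partner B and the electronic interaction energy of -17.7 kcal/mol between them add up to the barrier of 10.6 kcal/mol in electronic energy above the separated molecules at B3LYP-D3(BJ)/def2-SVP in the gas phase. The climb that was asked about comes out as a 17.7 kcal/mol barrier in electronic energy above the separated molecules at ωB97M-V/def2-TZVP//B3LYP-D3(BJ)/def2-SVP in the gas phase. As for that height, the blind forecast of 18.5 kcal/mol for the barrier in electronic energy above the separated molecules at ωB97M-V/def2-TZVP//B3LYP-D3(BJ)/def2-SVP in the gas phase was 0.8 kcal/mol too high, which counts as a hit.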